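The question is which bonds change in the step `CC(C)O[C@@H]1C[C@H:1]2[N:2]=[N:6][C@:4]1(C)[N:8]=[N:9]2>>CC(C)O[C@@H]1C[CH:1]=[N:2][N:6]=[C:4]1C.[N:9]#[N:8]` and how high its barrier is.

Two bonds have to break, C4-N8 and N9-C1, and no new connection between atoms is made. Four other bonds change order in the same step: C4-N6 rises to a double bond, C1-N2 rises to a double bond, N8-N9 rises to a triple bond, and N2-N6 drops to a single bond.

The structures show where these bonds sit. The reactant `CC(C)O[C@@H]1C[C@H:1]2[N:2]=[N:6][C@:4]1(C)[N:8]=[N:9]2` is bicyclic, with the carbons C1 and C4 as its bridgeheads. C1 carries a hydrogen and C4 carries a methyl group. Three bridges of two atoms each join these bridgeheads. One is N2 and N6, doubly bonded to each other, with N2 on C1 and N6 on C4. The second is N8 and N9, also doubly bonded, with N9 on C1 and N8 on C4. The third is a pair of carbons: a methylene group on C1 and, on C4, a carbon bearing the isopropoxy group. Any two bridges and the two bridgeheads close a ring of six atoms.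

With C4-N8 and N9-C1 broken, the bridge of N8 and N9 leaves as molecular nitrogen, `N#N`. The other two bridges stay, and the remaining ring of six atoms is the product `C[C:4]1=[N:6][N:2]=[CH:1]C[C@H]1OC(C)C`. In it, C1 keeps its hydrogen and C4 keeps its methyl group, while each of the two carbons is doubly bonded to its neighbouring nitrogen, and those two nitrogens are joined by a single bond. No hydrogen changes its atom, and the isopropoxy group stays on its carbon. The methylene group stays between C1 and the oxygen-bearing carbon. That carbon remains a stereocentre, whereas C1 and C4 cease to be stereocentres.

That settles the bonds, and the height of the barrier is the remaining part of the question.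

Each number in a solvent rests on single points at the gas-phase geometries, in electronic energy at B3LYP-D3(BJ)/def2-SVP, and is set against the gas phase; the barrier is counted from the minimum at the reactant end of the path; up to 0.5 kcal/mol counts as about the same.

For the departure of the bridge of N8 and N9, the calculation finds a barrier of 8.8 kcal/mol in the gas phase.

With the conductor-like model, acetonitrile leaves the barrier unchanged to the tenth of a kcal/mol; toluene raises it by 0.1 kcal/mol: both count as about the same as in the gas phase.

With SMD, acetonitrile raises the barrier by 0.4 kcal/mol; toluene raises it by 0.2 kcal/mol: both count as about the same as in the gas phase.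

For each solvent the two continuum models, the conductor-like one and SMD, give barriers within 0.5 kcal/mol of each other.

By charge is meant the IAO charge.

The labelled atoms are, as drawn, the bridgehead carbons C1 and C4 and the four bridge nitrogens N2, N6, N8 and N9, and the bonds that change at them are C4-N8 and N9-C1, which break, and C4-N6, C1-N2, N8-N9 and N2-N6, which change order.

At the transition state the labelled atoms bear about as much charge, signs aside, as at the reactant end of the path.

Of every 100 steps computed alike whose labelled atoms bear about as much charge, signs aside, at the transition state, acetonitrile in the conductor-like model lowers the barrier in 48, leaves it about the same in 35 and raises it in 17: this step is one of the 35 with about the same barrier; in SMD acetonitrile leaves this step's barrier about the same.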